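`[CH2:2]=[N+:4]=[N-:1].C[C:9](C)=[N:7]C(F)(F)F`

Two methyl groups sit on C9 and a trifluoromethyl group sits on N7 in the reaction as drawn: `[CH2:2]=[N+:4]=[N-:1].C[C:9](C)=[N:7]C(F)(F)F>>C[C:9]1(C)[CH2:2][N:4]=[N:1][N:7]1C(F)(F)F`. The step drawn here, read from left to right, is a 1,3-dipolar cycloaddition of a diazo compound to an imine.

The imine has a double bond between C9 and N7. C9 carries its two methyl groups and no hydrogen, and N7 carries the trifluoromethyl group and no hydrogen. The diazo compound is a chain of three heavy atoms. C2 stands at one end and carries two hydrogens and no other group, N4 stands in the middle with a formal plus charge, and N1 stands at the other end with a formal minus charge and no substituent. Both links of that chain, C2-N4 and N4-N1, are drawn as double bonds.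

Two bonds form in this step. C2-C9 forms between the methylene end of the diazo compound and the carbon of the imine. N1-N7 forms between the terminal nitrogen of the diazo compound and the nitrogen of the imine. C2-N4 drops to a single bond, and C9-N7 drops to a single bond. N4-N1 is drawn as a double bond on both sides of the arrow. The methyl groups and the trifluoromethyl group take part in none of these bond changes as drawn.

New in the product is a neutral five-membered ring with three nitrogens in a row. C9 is now a ring carbon bearing both methyl groups, C2 is a ring methylene, and N7 is a ring nitrogen bearing the trifluoromethyl group.

Electronic energies in the gas phase, barriers from the separated molecules; both levels on geometries from B3LYP-D3(BJ)/def2-SVP. At M06-2X/def2-TZVP this step's barrier is 15.1 kcal/mol, at ωB97M-V/def2-TZVP 14.2 kcal/mol: a move by -0.9 kcal/mol. Its class, 46 steps computed alike, has a median of -1.7 kcal/mol for that change, with eight of ten from -2.4 kcal/mol to -0.9 kcal/mol: this step lies at the upper edge of that span. In eight of ten or more of these steps the class's median, added to the barrier at M06-2X/def2-TZVP, gave the barrier at ωB97M-V/def2-TZVP to within 0.8 kcal/mol: on a next step of the class computed alike allow for that much. For this step too the sum came within the allowance: 13.4 kcal/mol, 0.8 kcal/mol from its barrier at ωB97M-V/def2-TZVP; with nothing added the two barriers lie 0.9 kcal/mol apart; this step is one of the 46 steps counted.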